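Let us put the step on the board: `CN(C)/[CH:8]=[CH:5]/[CH:6]=[CH2:9].C/[CH:3]=[CH:4]\[N+](=O)[O-]>>CN(C)[C@H:8]1[CH:5]=[CH:6][CH2:9][C@@H:4]([N+](=O)[O-])[C@H:3]1C`. The left-hand molecule is a chain of four carbons, C8, C5, C6 and C9, with two double bonds. The dimethylamino group sits on C8, at one end of that chain, and C9 at the other end is a methylene carbon. Between them stand C5 and C6, with no substituent. The right-hand molecule has one carbon-carbon double bond: the nitro group sits on C4 and the methyl group on C3. In the drawn product, C9-C4 forms and C8-C3 forms, closing a ring of six carbons. C6-C5 rises to a double bond. C5-C8, C9-C6 and C4-C3 each drop to a single bond.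

The step drawn here, read from left to right, is a Diels-Alder reaction.

We optimise the saddle point and the minima on both sides at B3LYP-D3(BJ)/def2-SVP, and every other level here is a single point on those geometries. At this saddle point the reacting atoms form a ring of six atoms, and its shape is endo, with the nitro group as the reference group. Now we keep those structures and ask about the level. How far does the barrier differ from one level to another, and how high does it stand at each?

The level is B3LYP-D3(BJ)/def2-SVP in the gas phase, the energies are given in electronic energy and a barrier is counted from the separated molecules, unless something else is named.

The first level to try keeps the name of the functional and carries another basis set. Going from B3LYP-D3(BJ)/def2-SVP to B3LYP-D3(BJ)/6-31G(d)//B3LYP-D3(BJ)/def2-SVP, in electronic energy in the gas phase, moves the barrier, counted from the separated molecules, by 0.1 kcal/mol: the two values count as about the same.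

The second level carries another functional name and another basis set as well. Going from B3LYP-D3(BJ)/def2-SVP to ωB97X-D/6-311+G(d,p)//B3LYP-D3(BJ)/def2-SVP, in electronic energy in the gas phase, raises the barrier, counted from the separated molecules, by 5.7 kcal/mol.

With both shifts on the board, we write down the barriers themselves, starting from the level of the geometry. The barrier in electronic energy above the separated molecules in the gas phase, always with the saddle point and the minima on both sides as optimised at B3LYP-D3(BJ)/def2-SVP, comes to 13.2 kcal/mol at B3LYP-D3(BJ)/def2-SVP, 13.3 kcal/mol at B3LYP-D3(BJ)/6-31G(d) and 18.9 kcal/mol at ωB97X-D/6-311+G(d,p).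

Now the two ends of the step: how far apart do the reactants and the product lie at each level? For the step as drawn, the calculation has a reaction energy of -36.4 kcal/mol in electronic energy between the separate, relaxed molecules of the two sides at B3LYP-D3(BJ)/def2-SVP in the gas phase. Next on the board we write a reaction energy of -37.2 kcal/mol in electronic energy between the separate, relaxed molecules of the two sides at B3LYP-D3(BJ)/6-31G(d)//B3LYP-D3(BJ)/def2-SVP in the gas phase. The third entry is a reaction energy of -41.4 kcal/mol in electronic energy between the separate, relaxed molecules of the two sides at ωB97X-D/6-311+G(d,p)//B3LYP-D3(BJ)/def2-SVP in the gas phase.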